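Look at the left side of `C[CH:7]=O.N[C:9](N)=[N:5]O>>C[C:7](=O)[N:5](O)[CH:9](N)N`: C7 is a carbonyl carbon, and it carries a methyl group, the carbonyl oxygen and H7. C9 belongs to the other molecule. It has two amino groups and a double bond to N5, and N5 in turn bears a hydroxyl group.

What has to change to reach the right side? Two bonds form, H7-C9 and C7-N5; one breaks, C7-H7; and C9-N5 drops to a single bond. N5 keeps its hydroxyl group, C9 keeps both amino groups, and C7 keeps its methyl group and its oxygen.

What does the saddle point of this step look like, and at which level was it found? There the reacting atoms C7, H7, C9 and N5 form a ring of four atoms. The saddle point and the minima on both sides were optimised at B3LYP-D3(BJ)/def2-SVP, and every other level here is a single point on those geometries.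

How high is the barrier, and how far does the number differ from level to level? What follows is electronic energy at B3LYP-D3(BJ)/def2-SVP in the gas phase wherever nothing else is named, with each barrier counted from the separated molecules.

Start with the dispersion term. At B3LYP-D3(BJ)/def2-SVP, in electronic energy, the D3(BJ) dispersion term lowers the barrier, counted from the separated molecules, by 6.1 kcal/mol.

The second shift comes next. In electronic energy in the gas phase, the change from B3LYP-D3(BJ)/def2-SVP to ωB97M-V/def2-TZVP//B3LYP-D3(BJ)/def2-SVP raises the barrier, counted from the separated molecules, by 5.5 kcal/mol.

With both shifts told, what are the barriers themselves? On the geometries optimised at B3LYP-D3(BJ)/def2-SVP, the saddle point's and those of the minima on both sides, the barrier in electronic energy above the separated molecules in the gas phase comes to 42.0 kcal/mol at B3LYP-D3(BJ)/def2-SVP, 48.1 kcal/mol at B3LYP/def2-SVP and 47.5 kcal/mol at ωB97M-V/def2-TZVP.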